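Take only what the drawing can vouch for. In `CC[N-:5]/[N+:6](C)=[N:4]/C`, N5 carries an ethyl group and the formal negative charge, N6 carries a methyl group and the formal positive charge, and N4 carries a methyl group. In `CS[C:1]#[CH:3]`, C1 bears the methylthio group and C3 bears a hydrogen. The product is `CC[N:5]1[N:6](C)[N:4](C)[C:1](SC)=[CH:3]1`. Two new bonds must form, N4-C1 and N5-C3.

The step drawn here, read from left to right, is a 1,3-dipolar cycloaddition of an azimine to an alkyne.

What should the climb cost? The forecaster reasoned that the azimine should be an electron-rich and reactive dipole. It expected the alkyne to be only mildly activated. The forecaster concluded that the dipole's reactivity should hold the barrier down.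

And the energy of the whole step? The forecaster reasoned that an unstable dipole should release much energy on losing its charge separation. It expected the step to stay downhill despite repulsion between the adjacent nitrogens.

A number means nothing until its terms are fixed: the level is ωB97M-V/def2-TZVP//B3LYP-D3(BJ)/def2-SVP in the gas phase and the energies are given in electronic energy, unless something else is named; a barrier is counted from the separated molecules. The calculation finds a barrier of 23.2 kcal/mol in electronic energy above the separated molecules at ωB97M-V/def2-TZVP//B3LYP-D3(BJ)/def2-SVP in the gas phase. The blind forecast of 13.0 kcal/mol for the barrier in electronic energy above the separated molecules at ωB97M-V/def2-TZVP//B3LYP-D3(BJ)/def2-SVP in the gas phase lies 10.2 kcal/mol under the calculated value.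

Is bare electronic energy the right thing to ask for? The next term brings a barrier of 24.1 kcal/mol in electronic energy with zero-point energy above the separated molecules at ωB97M-V/def2-TZVP//B3LYP-D3(BJ)/def2-SVP in the gas phase. Thermal terms then yield a barrier of 23.7 kcal/mol in enthalpy above the separated molecules at ωB97M-V/def2-TZVP//B3LYP-D3(BJ)/def2-SVP in the gas phase. The entropy enters with a barrier of 36.6 kcal/mol in free energy (harmonic, 1 atm) above the separated molecules at ωB97M-V/def2-TZVP//B3LYP-D3(BJ)/def2-SVP in the gas phase.

What of the standard state? Changing it gives a barrier of 34.7 kcal/mol in free energy (harmonic, 1 M) above the separated molecules at ωB97M-V/def2-TZVP//B3LYP-D3(BJ)/def2-SVP in the gas phase.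

How are the soft vibrations handled? The treatment of low modes after Grimme places each vibration's entropy between that of a harmonic oscillator and that of a free rotor, the softer vibration lying closer to the rotor, while zero-point energy and enthalpy stay harmonic. That treatment brings a barrier of 35.3 kcal/mol in free energy (low modes after Grimme, 1 M) above the separated molecules at ωB97M-V/def2-TZVP//B3LYP-D3(BJ)/def2-SVP in the gas phase.

Does the answer survive a change of method on fixed structures? Here, keeping the structures of the saddle point and of the minima on both sides as B3LYP-D3(BJ)/def2-SVP gave them, the barrier in electronic energy above the separated molecules in the gas phase is 18.2 kcal/mol at B3LYP-D3(BJ)/def2-SVP, 17.6 kcal/mol at B3LYP-D3(BJ)/6-31G(d), 17.1 kcal/mol at PBE0-D3(BJ)/def2-SVP, 24.0 kcal/mol at ωB97X-D/6-311+G(d,p) and 23.2 kcal/mol at ωB97M-V/def2-TZVP.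

One question remains: what does a surrounding medium do? Going from the gas phase to the SMD (solvation model based on density) continuum model of acetonitrile at B3LYP-D3(BJ)/def2-SVP, in electronic energy, lowers the barrier, counted from the separated molecules, by 2.0 kcal/mol.

Where does the step lead? The path closes with a reaction energy of -49.6 kcal/mol in electronic energy between the minima at the two ends of the path at ωB97M-V/def2-TZVP//B3LYP-D3(BJ)/def2-SVP in the gas phase. The step delivers a reaction energy of -56.4 kcal/mol in electronic energy between the separate, relaxed molecules of the two sides at ωB97M-V/def2-TZVP//B3LYP-D3(BJ)/def2-SVP in the gas phase. The blind forecast of -58.0 kcal/mol for the reaction energy in electronic energy between the separate, relaxed molecules of the two sides at ωB97M-V/def2-TZVP//B3LYP-D3(BJ)/def2-SVP in the gas phase lies 1.6 kcal/mol under the calculated value and counts as a hit.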